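What the forecaster could see was a pair of drawn structures, the list of bonds that change, and the method to be used; what it could not see was any energy, length or bond order. The reactant `C#C[c:9]1[cH:7][c:6](C)[n:5]o1` is a five-membered ring holding one oxygen and one nitrogen next to each other, with an ethynyl group on C9 and a methyl group on C6. The product `C#CC12C=C(C)N1O2` keeps every bond of that ring and has one in addition. Written with labels, the step is `C#C[c:9]1o[n:5][c:6](C)[cH:7]1>>C#C[C:9]12O[N:5]1[C:6](C)=[CH:7]2`. C9-N5 forms across the ring, so the five-membered ring becomes a three-membered ring fused to a four-membered ring. In the drawing C9-C7 drops to a single bond, C6-C7 rises to a double bond, and C6-N5 drops to a single bond.

The forecaster reasoned that the ring would give up its cyclic conjugation entirely and receive two small rings in return. It expected the ethynyl group to stop conjugating with the ring as C9 becomes tetrahedral, which should add slightly to the cost. The methyl group was thought to do nothing decisive. The forecaster argued that the nitrogen lone pair would not help, since the new bond should come from a rehybridisation of the ring's pi system. The forecaster concluded that the climb would exceed what pericyclic reactions usually ask. The forecaster judged that the product should lie high in energy and differ greatly in shape from the reactant, so the transition state was expected to be late. It reasoned that C9 would have to be pyramidal before the new bond is established, and that the C9-N5 separation should by then have closed much of the gap toward a single bond.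

The geometry comes before the energies. The optimised saddle point has a C9-N5 distance of 1.91 Å at the transition state, and the path ends with a C9-N5 distance of 1.45 Å at the product end of the path. On this length, the blind forecast of 1.80 Å for C9-N5 at the transition state is 0.11 Å shorter than the calculated value and counts as a hit.

A convention is needed for the energies: unless something else is named, an energy here is an electronic energy at ωB97M-V/def2-TZVP on geometries from B3LYP-D3(BJ)/def2-SVP in the gas phase, and a barrier is counted from the minimum at the reactant end of the path. The climb to the saddle point comes out as a 97.0 kcal/mol barrier in electronic energy above the minimum at the reactant end of the path at ωB97M-V/def2-TZVP//B3LYP-D3(BJ)/def2-SVP in the gas phase. The blind forecast of 62.0 kcal/mol for the barrier in electronic energy above the minimum at the reactant end of the path at ωB97M-V/def2-TZVP//B3LYP-D3(BJ)/def2-SVP in the gas phase lies 35.0 kcal/mol under the calculated value. The other end of the path is reached with a 70.9 kcal/mol reaction energy in electronic energy between the minima at the two ends of the path at ωB97M-V/def2-TZVP//B3LYP-D3(BJ)/def2-SVP in the gas phase.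

How far have the bonds come at the saddle point? A second convention applies: by bond order is meant the Wiberg bond order in the IAO basis, by charge the IAO charge, at B3LYP-D3(BJ)/def2-SVP. The calculation finds a C9-N5 bond order of 0.39 at the transition state, and C9-N5 has covered 33% of the way to its product bond order. Around the ring it finds a C9-C7 bond order of 0.98, a C6-C7 bond order of 1.64 and a C6-N5 bond order of 1.13. As for the course of these changes, along the path the bonds change in one stage. The two atoms that join can also be followed by their charges. C9 carries a charge of 0.18 e on C9 at the reactant end of the path and a charge of 0.41 e on C9 at the transition state. For the nitrogen the computed values are a charge of -0.13 e on N5 at the reactant end of the path and a charge of -0.28 e on N5 at the transition state. Regarding the place of the saddle point along the path, the blind forecast that the transition state would be late does not hold: this is an early transition state.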